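`COC(=O)[C:7]([C:2](C(=O)C(F)(F)F)=[CH2:4])=[N+:3]=[N-:9]`

The one bond that has to be made is C4-N9, and no bond has to be broken outright in `COC(=O)[C:7]([C:2](C(=O)C(F)(F)F)=[CH2:4])=[N+:3]=[N-:9]>>COC(=O)[C:7]1=[C:2](C(=O)C(F)(F)F)[CH2:4][N:9]=[N:3]1`. As drawn, C4-C2 and C7-N3 drop to single bonds and C2-C7 rises to a double bond. The step drawn here, read from left to right, is a 1,5-electrocyclisation of a vinyldiazo compound to a 3H-pyrazole.

In the reactant, C7 carries the ester group and the diazo unit, whose inner nitrogen is N3 and whose terminal nitrogen is N9. C2 carries the trifluoroacetyl group and is joined by its double bond to C4, the methylene end. C7 and C2 are joined by a single bond, so a chain runs from C4 through C2 and C7 to N3 and N9. That chain has five atoms, and the new bond joins its two termini. The drawn product holds a five-membered ring. Its ring atoms, in order, are C7, C2, C4, N9 and N3; the ester group remains on C7, the trifluoroacetyl group remains on C2, and C4 stays a methylene unit, now bonded to N9.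

What the structures leave open is how high the path climbs, where on it the transition state lies, and in how many stages it runs. Two conventions apply from here on. What follows is electronic energy at B3LYP-D3(BJ)/def2-SVP in the gas phase wherever nothing else is named, with each barrier counted from the minimum at the reactant end of the path. By bond order is meant the Wiberg bond order in the IAO basis.

The atoms to watch are C4 and N9, the two termini of the chain. Looking at that pair, at 25% of the stretch of the path in which the bonds change the electronic energy at B3LYP-D3(BJ)/def2-SVP in the gas phase is 23.5 kcal/mol above the minimum at the reactant end of the path, with C4-N9 at 2.37 Å (bond order 0.22).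

Where does the transition state lie? The transition state comes at 47% of the stretch of the path in which the bonds change, and judged by how far the bond changes have come, the transition state is central. How high is that saddle point? The calculation gives a barrier of 28.5 kcal/mol in electronic energy above the minimum at the reactant end of the path at B3LYP-D3(BJ)/def2-SVP in the gas phase, and beside it stands a barrier of 29.2 kcal/mol in electronic energy above the minimum at the reactant end of the path at ωB97M-V/def2-TZVP//B3LYP-D3(BJ)/def2-SVP in the gas phase. And where along the stretch does the new bond reach the midpoint of its change? C4-N9 reaches half of its change at 52% of the stretch of the path in which the bonds change. In how many stages does the path run? The path runs in one stage.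

C4 and N9 are again the atoms to look at, and at 76% of the stretch of the path in which the bonds change the electronic energy at B3LYP-D3(BJ)/def2-SVP in the gas phase is 18.3 kcal/mol above the minimum at the reactant end of the path, with C4-N9 at 1.83 Å (bond order 0.81). The point at 76% of that stretch is not the path's end: its energy stands 17.7 kcal/mol above the minimum at the product end of the path. The step carries a 0.6 kcal/mol reaction energy in electronic energy between the minima at the two ends of the path at B3LYP-D3(BJ)/def2-SVP in the gas phase. On the same geometries the more reliable ωB97M-V/def2-TZVP gives this step a reaction energy of -5.9 kcal/mol. In electronic energy the step is therefore downhill, not uphill.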